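`[cH:8]1[cH:3][n:5][n:10][cH:7][n:9]1.C[Se][CH:6]=[CH2:2]>>C[Se][C@H:6]1[C@@H:7]2[N:10]=[N:5][C@@H:3]([CH:8]=[N:9]2)[CH2:2]1`

`[cH:8]1[cH:3][n:5][n:10][cH:7][n:9]1.[CH2:2]=[CH2:6]>>[CH:8]1=[N:9][C@@H:7]2[N:10]=[N:5][C@H:3]1[CH2:2][CH2:6]2`

The two reactions drawn here belong to one class: read from left to right, each is a Diels-Alder reaction of an azine with an alkene or allene.

The single change between the two structures sits on C6 of the alkene: the methylseleno member carries a methylseleno group there, and the hydrogen member carries a hydrogen. The alkene of the hydrogen member is ethene; in the methylseleno member, selenium is joined to C6 and to a methyl group. The azine is the same molecule in both members, a six-membered ring of three carbons and three nitrogens, two of the nitrogens adjacent. C3 and C7 stand opposite each other in that ring, linked on one side through N5 and N10 and on the other through C8 and N9. In both reactions C3-C2 forms and C7-C6 forms, and no bond breaks as drawn. The methylseleno group therefore stands on an atom that gains a bond. N5-N10 and C8-N9 each rise to a double bond. C3-N5, N10-C7, C8-C3, C7-N9 and C2-C6 each drop to a single bond. Each product is a bridged bicycle with C3 and C7 as bridgeheads, joined by three bridges: N5-N10, C8-N9 and C2-C6.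

The numbers compared are electronic energies at B3LYP-D3(BJ)/def2-SVP; the geometries come from the gas phase for both media; for either member a barrier is the height above the separated molecules; a gap is called only where it is larger than 1.0 kcal/mol.

In the gas phase, the methylseleno member has a barrier of 16.5 kcal/mol and the hydrogen member one of 14.9 kcal/mol, a gap of 1.6 kcal/mol with the hydrogen member as the lower.

For the methylseleno member the barrier in a conductor-like polarizable continuum model of toluene is 16.9 kcal/mol, for the hydrogen member it is 14.9 kcal/mol: the two lie 2.0 kcal/mol apart, and the hydrogen member has the lower barrier.

From the gas phase to the conductor-like model of toluene the methylseleno member's barrier moves by +0.4 kcal/mol and the hydrogen member's by 0.0 kcal/mol; with its sign, as the hydrogen member's barrier less the methylseleno member's, the gap reads -1.6 kcal/mol and then -2.0 kcal/mol: a move of 0.4 kcal/mol.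

Across 406 counted pairs of 314 reactions in this class, the same change of medium moves a barrier by 0.5 kcal/mol in the median and a pair's gap by 0.3 kcal/mol, sizes without sign; eight of ten gaps move by 0.7 kcal/mol or less; where the gap is called in the gas phase, in 254 pairs, the order holds in the conductor-like model of toluene in 222, turns in none and is too close to call in 32; the count takes in this pair too.

If a further pair of this class is in question, the gap in the conductor-like model of toluene is usually found within 0.7 kcal/mol of the gap in the gas phase; the barriers themselves move somewhat further: 0.5 kcal/mol in the median against 0.3 kcal/mol, less than twice as far; these numbers are on the change of medium alone, not on how true the continuum model is.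

With 0.4 kcal/mol, the move of this pair's gap lies within the allowance of 0.7 kcal/mol; and the order stands: the lower barrier is the hydrogen member's in the gas phase and in the conductor-like model of toluene.

How often such an estimate holds was counted on some computed cases of the class; for further cases it may hold less often.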